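In `O=[C:6]=[N:1][O:5][CH2:7]O>>O=[C:6]1[N:1]([CH2:7]O)[O:5]1` a terminal oxygen sits double-bonded on C6, and a hydroxyl group sits on C7.

The class of this step gathers steps that start from one molecule, drawn from a public data set and recomputed at one level, in each of which, as here, a carbon-nitrogen bond forms, a carbon-oxygen bond forms, a carbon-oxygen bond breaks and a carbon-nitrogen double bond becomes a single bond. Membership goes by the changing bonds and by which of them share an atom, not by what else the molecule bears; the largest member has 9 non-hydrogen atoms.

The reactant is an open chain with no ring and no formal charge. C6 is the central carbon of an isocyanate unit, double-bonded on one side to its oxygen and on the other to N1. N1 carries a single bond to O5, O5 carries a single bond to C7, and C7 is a methylene carbon holding the hydroxyl group. Neither N1 nor O5 bears a hydrogen. In this step C7-O5 breaks, and C7-N1 forms in its place. O5-C6 forms as a new bond, and N1-C6 drops to a single bond. At the saddle point C6, N1, O5 and C7 make up a ring of four atoms. The product holds a new three-membered ring of C6, N1 and O5. In that ring C6 is a carbonyl carbon, O5 bears nothing outside the ring, and N1 carries the hydroxymethyl group.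

The two barriers are taken from the minimum at the reactant end of the path; one level serves throughout, B3LYP-D3(BJ)/def2-SVP in the gas phase, for geometries and harmonic frequencies too; in this class one molecule passes through the saddle point. The energy that vibrations keep at absolute zero, the zero-point energy, differs between starting point and saddle point: that difference is added to the electronic barrier. The electronic barrier of this step, 72.0 kcal/mol, becomes 69.7 kcal/mol with zero-point energy: the correction amounts to -2.3 kcal/mol. Over 64 counted steps of the class: a median correction of -2.2 kcal/mol, -3.2 kcal/mol to -1.3 kcal/mol for four in five; this step's correction lies inside that range. To estimate a further step of this class, take 2.2 kcal/mol off its electronic barrier and expect to be within 1.0 kcal/mol, as for at least four in five counted steps. The rule's answer for this step is 69.8 kcal/mol, the calculated barrier 69.7 kcal/mol; they part by 0.1 kcal/mol: inside the margin.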